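What did the forecaster think on first seeing these structures? Take the same look yourself: `CC(C)C[C:5]1=[CH:9][CH2:10][C:1](C)=[CH:3][CH2:7]1>>CC(C)C[c:5]1[cH:7][cH:3][c:1](C)[cH:10][cH:9]1.[H][H]`. As drawn, from left to right, this step is a loss of dihydrogen from a cyclohexa-1,4-diene to an arene. You have a six-membered ring with C7 and C10 across from each other, H7 on C7 and H10 on C10. Notice that C7 is bonded to C3 and C5, and C10 to C1 and C9. The double bonds are C5-C9 and C1-C3, with the methyl group on C1 and the branched alkyl chain on C5. Which bonds must change? H7-H10 forms, and H7-C7 and C10-H10 break.

The forecaster thought that H7 and H10 would leave in one concerted move as a hydrogen molecule. It reasoned that no radical or ion would form on the way. What price would that carry? The forecaster reasoned that two carbon-hydrogen bonds, which it mistook for strong ones although they are doubly allylic and comparatively weak, would have to be stretched at once, and that the growing hydrogen-hydrogen bond would repay only part of the cost. And the saddle point itself? The forecaster expected moderately stretched breaking bonds and a forming bond that would already be well developed. It concluded that the transition state would be central.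

Now open the calculation and walk to the saddle point, beginning with the pair of hydrogens. The optimised structure has an H7-H10 distance of 1.03 Å at the transition state, and the path ends at an H7-H10 distance of 0.76 Å at the product end of the path. The blind forecast of 1.03 Å for H7-H10 at the transition state came out exactly right, which counts as a hit. Where do you look next? On the C7 side you go from an H7-C7 distance of 1.11 Å at the reactant end of the path to an H7-C7 distance of 1.51 Å at the transition state. The forecast of 1.42 Å for H7-C7 came out 0.09 Å too short, which counts as a hit. And the other carbon? At C10 you go from a C10-H10 distance of 1.11 Å at the reactant end of the path to a C10-H10 distance of 1.50 Å at the transition state. Set the two side by side: H7-C7 at the transition state, 1.51 Å, and C10-H10, 1.50 Å, are about the same.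

How high is the climb to this point? Unless something else is named, an energy here is a free energy (low modes after Grimme, 1 M) at ωB97M-V/def2-TZVP on geometries from B3LYP-D3(BJ)/def2-SVP in the gas phase, and a barrier is counted from the minimum at the reactant end of the path. For this step the calculation gives a 46.0 kcal/mol barrier in free energy (low modes after Grimme, 1 M) above the minimum at the reactant end of the path at ωB97M-V/def2-TZVP//B3LYP-D3(BJ)/def2-SVP in the gas phase. The blind forecast of 42.0 kcal/mol for the barrier in free energy (low modes after Grimme, 1 M) above the minimum at the reactant end of the path at ωB97M-V/def2-TZVP//B3LYP-D3(BJ)/def2-SVP in the gas phase came out 4.0 kcal/mol too low. The balance of the whole step is a reaction energy of -7.2 kcal/mol in free energy (low modes after Grimme, 1 M) between the minima at the two ends of the path at ωB97M-V/def2-TZVP//B3LYP-D3(BJ)/def2-SVP in the gas phase.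

Now, how far has each bond come at the saddle point? Charges are IAO charges and bond orders are Wiberg bond orders in the IAO basis, at B3LYP-D3(BJ)/def2-SVP. For the bonds that form or break, you find H7-H10 with a bond order of 0.43 at the transition state, H7-C7 with a bond order of 0.46 and C10-H10 with a bond order of 0.46. The ring bonds at C7 show C7-C3 with a bond order of 1.20 and C7-C5 with a bond order of 1.17. At C10 you read C1-C10 with a bond order of 1.17 and C10-C9 with a bond order of 1.20. The two drawn double bonds carry C3-C1 with a bond order of 1.66 and C9-C5 with a bond order of 1.66. What about the charges? On the departing atom you go from 0.13 e on H7 at the reactant end of the path to 0.03 e on H7 at the transition state. Its carbon goes from -0.24 e on C7 at the reactant end of the path to -0.16 e on C7 at the transition state.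

Count the same bonds as progress. H7-H10 has made 43% of its change in bond order. H7-C7 has made 51% of its change in bond order, and C10-H10 has made 51% of its change in bond order. On average the three forming and breaking bonds stand at 48% of their change in bond order, with a synchronicity of 0.95 at the transition state. Along the path the bonds change in one stage, and along the path H7-C7 and C10-H10 change together. What kind of transition state is this, then? The blind forecast that the transition state would be central holds: this is a central transition state.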